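Look at the drawing, `C=[C:3](C)/[N:8]=[C:2](/C)[NH2:6]>>C[C:2]#[N:8].C=[C:3](C)[NH2:6]`, and start with what sits on the reacting atoms: on the left, C2 carries a methyl group and the amino nitrogen N6, and C3 carries a methyl group and a methylene end. The steps of one class all share one pattern of changing bonds between the same elements; in this step a carbon-nitrogen bond forms, two carbon-nitrogen bonds break and a carbon-nitrogen double bond becomes a triple bond; the members are steps that start from one molecule, taken from a public data set and computed anew. The class takes in which changing bonds share an atom and leaves out all else in a structure; in size the members go up to 9 non-hydrogen atoms.

What is the starting molecule, then? It is an amidine: C2 has a double bond to N8 and a single bond to N6. N8 bears no hydrogen and links C2 to C3, while N6 bears two hydrogens. Which bonds change? At C2, the C2-N6 bond breaks and C2-N8 rises to a triple bond. At C3, the C3-N8 bond breaks and the new bond C3-N6 forms. How are the four atoms arranged at the saddle point? There, the reacting atoms C2, N6, C3 and N8 form a ring of four atoms. And what do you have at the end? You have two molecules in place of one. The first is acetonitrile, `C[C:2]#[N:8]`, where N8 now bears C2 alone. The second is the enamine `C=[C:3](C)[NH2:6]`, where the amino group N6 now stands on C3.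

The two barriers are taken from the minimum at the reactant end of the path; one level serves throughout, B3LYP-D3(BJ)/def2-SVP in the gas phase, for geometries and harmonic frequencies too; in this class one molecule passes through the saddle point. Zero-point energy is what a molecule's vibrations keep at absolute zero; a barrier takes in its change from starting point to saddle point. With zero-point energy the barrier of this step reads 82.8 kcal/mol, in electronic energy 85.0 kcal/mol: they differ by the correction, -2.2 kcal/mol. In the 36 steps counted for this class the median correction is -2.2 kcal/mol, four in five from -2.9 kcal/mol to -1.9 kcal/mol; this step's correction lies inside that range. The rule to carry over: electronic barrier less 2.2 kcal/mol gives the barrier with zero-point energy, within 0.7 kcal/mol for at least four in five counted steps. Here: 85.0 kcal/mol less 2.2 kcal/mol leaves 82.8 kcal/mol, against 82.8 kcal/mol computed: 0.0 kcal/mol apart, inside the margin.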